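The bonds to be made in `Clc1ccccc1[N:5]=[N+:8]=[N-:1].c1coc([C:7]#[CH:9])c1>>Clc1ccccc1-[n:5]1[n:8][n:1][c:7](-c2ccco2)[cH:9]1` are N5-C9 and N1-C7. As drawn, from left to right, this step is a 1,3-dipolar cycloaddition of an azide to an alkyne. No bond is drawn as broken outright. C9-C7 is a triple bond in the alkyne and N8-N1 is a multiple bond in the azide, and each of them ends up as a bond of the new ring.

Reading the labels, N5 is the azide nitrogen that carries the benzene ring, N8 is the central nitrogen and N1 is the terminal one. The chlorine stands on the ring carbon next to the one bearing N5. In the alkyne, C7 bears the furan ring and C9 is the terminal carbon with its hydrogen. N5 therefore has to bond to the terminal carbon C9, and N1 to the furan-bearing carbon C7. The drawn product holds a five-membered ring of three nitrogens and two carbons, with the chlorinated benzene ring on one ring nitrogen and the furan ring on a ring carbon.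

The saddle point between these two sides and the minima on both sides were optimised at B3LYP-D3(BJ)/def2-SVP. Two further levels, B3LYP-D3(BJ)/6-31G(d) and ωB97M-V/def2-TZVP, are single points on those geometries. How high does the barrier stand at each of the three levels? How far does the number differ from the geometry's own level? And what reaction energy does each level assign to the step?

Here the level is B3LYP-D3(BJ)/def2-SVP in the gas phase, energies are told in electronic energy and a barrier is measured from the separated molecules, save where something else is named. The first of the single-point levels shares its functional with the geometry's own level and has another basis set. Going from B3LYP-D3(BJ)/def2-SVP to B3LYP-D3(BJ)/6-31G(d)//B3LYP-D3(BJ)/def2-SVP, in electronic energy in the gas phase, lowers the barrier, counted from the separated molecules, by 1.5 kcal/mol. The second differs in functional and in basis set, and going from B3LYP-D3(BJ)/def2-SVP to ωB97M-V/def2-TZVP//B3LYP-D3(BJ)/def2-SVP, in electronic energy in the gas phase, raises the barrier, counted from the separated molecules, by 4.8 kcal/mol.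

Now the barriers themselves, beginning with the geometry's own level and keeping the same order. With the saddle point and the minima on both sides kept as optimised at B3LYP-D3(BJ)/def2-SVP, the barrier in electronic energy above the separated molecules in the gas phase comes to 12.0 kcal/mol at B3LYP-D3(BJ)/def2-SVP, 10.5 kcal/mol at B3LYP-D3(BJ)/6-31G(d) and 16.8 kcal/mol at ωB97M-V/def2-TZVP.

The step as a whole remains to be told, in the same order of levels. The calculation assigns it a reaction energy that comes to -73.1 kcal/mol in electronic energy between the separate, relaxed molecules of the two sides at B3LYP-D3(BJ)/def2-SVP in the gas phase. Beside this stands a reaction energy that comes to -74.9 kcal/mol in electronic energy between the separate, relaxed molecules of the two sides at B3LYP-D3(BJ)/6-31G(d)//B3LYP-D3(BJ)/def2-SVP in the gas phase. The remaining level gives a reaction energy that comes to -75.1 kcal/mol in electronic energy between the separate, relaxed molecules of the two sides at ωB97M-V/def2-TZVP//B3LYP-D3(BJ)/def2-SVP in the gas phase.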